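Start with what is drawn. The diene `COC(=O)[C:1]1=[CH:9][CH:4]=[CH:8]C1` is a five-membered ring whose diene carbons run C1, C9, C4, C8, and the methyl ester sits directly on C1. The aldehyde `[O:7]=[CH:5]C(F)(F)F` has the trifluoromethyl group on C5, next to O7. In the product `COC(=O)[C@:1]12[CH:9]=[CH:4][C@H:8](C1)[O:7][C@@H:5]2C(F)(F)F` the C1-C5 bond forms and the C8-O7 bond forms. C1 ends up with four carbon neighbours, and C5 carries the trifluoromethyl group beside the ring oxygen. The reacting atoms make a ring of six at the saddle point, in the exo shape, with the ester carbonyl group s-cis to the C1-C9 double bond.

The forecaster reasoned that the trifluoromethyl group would make the aldehyde a willing partner. It reasoned that the ester on C1 should take away some of the diene's donor ability, and that building a fully substituted carbon there would cost something. The forecaster thought that a ring-locked diene would pay nothing for reaching its reactive shape. The forecaster concluded that the climb should be a little above that of a plain cyclopentadiene cycloaddition. For the reaction energy the forecaster argued that giving up a strong carbon-oxygen double bond should leave the release of energy below that of an all-carbon case.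

One convention comes before any energy: unless something else is named, an energy here is an electronic energy at ωB97M-V/def2-TZVP on geometries from B3LYP-D3(BJ)/def2-SVP in the gas phase, and a barrier is counted from the separated molecules. For this saddle point the calculation gives a barrier in electronic energy above the separated molecules at ωB97M-V/def2-TZVP//B3LYP-D3(BJ)/def2-SVP in the gas phase that comes to 14.4 kcal/mol. On the height of the climb, the blind forecast of 21.0 kcal/mol for the barrier in electronic energy above the separated molecules at ωB97M-V/def2-TZVP//B3LYP-D3(BJ)/def2-SVP in the gas phase came out 6.6 kcal/mol too high. The product side shows a -16.3 kcal/mol reaction energy in electronic energy between the separate, relaxed molecules of the two sides at ωB97M-V/def2-TZVP//B3LYP-D3(BJ)/def2-SVP in the gas phase. The blind forecast of -20.0 kcal/mol for the reaction energy in electronic energy between the separate, relaxed molecules of the two sides at ωB97M-V/def2-TZVP//B3LYP-D3(BJ)/def2-SVP in the gas phase came out 3.7 kcal/mol too low.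

Now the starting point of the count. The two partners can form a complex, and from that minimum the same saddle point has a barrier in electronic energy above the complex of the two partners at ωB97M-V/def2-TZVP//B3LYP-D3(BJ)/def2-SVP in the gas phase that comes to 19.4 kcal/mol. At the geometry's own level, counted from the complex of the two partners the barrier in electronic energy at B3LYP-D3(BJ)/def2-SVP in the gas phase is 8.3 kcal/mol higher than counted from the separated molecules. Keep basis-set superposition in mind: with a double-zeta basis, partners that sit close use each other's basis functions, so the complex and the saddle point both come out a few kcal/mol too low relative to the separated molecules.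

What remains is the choice of level on fixed geometries: with the saddle point and the minima on both sides kept as optimised at B3LYP-D3(BJ)/def2-SVP, the barrier in electronic energy above the separated molecules in the gas phase comes to 10.0 kcal/mol at B3LYP-D3(BJ)/def2-SVP, 9.3 kcal/mol at B3LYP-D3(BJ)/6-31G(d), 15.4 kcal/mol at M06-2X/def2-TZVP, 18.4 kcal/mol at ωB97X-D/def2-TZVP and 14.4 kcal/mol at ωB97M-V/def2-TZVP. As shifts, set against B3LYP-D3(BJ)/def2-SVP, B3LYP-D3(BJ)/6-31G(d)//B3LYP-D3(BJ)/def2-SVP moves the barrier, counted from the separated molecules, by 0.7 kcal/mol, which counts as about the same, both in electronic energy in the gas phase. Next, set against B3LYP-D3(BJ)/def2-SVP, M06-2X/def2-TZVP//B3LYP-D3(BJ)/def2-SVP raises the barrier, counted from the separated molecules, by 5.5 kcal/mol, both in electronic energy in the gas phase. Finally, set against B3LYP-D3(BJ)/def2-SVP, ωB97X-D/def2-TZVP//B3LYP-D3(BJ)/def2-SVP raises the barrier, counted from the separated molecules, by 8.5 kcal/mol, both in electronic energy in the gas phase.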